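For `C=C[N:5]=[N+:1]=[N-:8].COC(C[C:9]#[CH:7])OC>>C=C[n:5]1[n:1][n:8][c:9](CC(OC)OC)[cH:7]1`, what are the barrier, the lengths of the two forming bonds at the transition state and the position of that transition state on the path?

On seeing the two structures, the forecaster thought that neither molecule was electronically activated. As drawn, from left to right, this step is a 1,3-dipolar cycloaddition of an azide to an alkyne. Partner A is `C=C[N:5]=[N+:1]=[N-:8]`, which bears N1, N5 and N8, and partner B is `[CH:7]#[C:9]CC(OC)OC`, which bears C7 and C9. N5 carries the vinyl group, N1 is the central nitrogen and N8 is the terminal one. C7 is the alkyne carbon that bears hydrogen, and C9 carries a methylene group leading to a carbon with two methoxy groups. Two bonds form, N5-C7 and N8-C9. The product holds a five-membered ring of three nitrogens and two carbons.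

The forecaster reasoned that the vinyl group would conjugate with N5 and slightly stabilize the azide. It judged that the chain on C9 would be inert and weakly donating. The forecaster concluded that the step should need the barrier of an unactivated parent reaction, counted from the weakly bound complex of the two molecules. The forecaster argued that N5-C7 should form more readily at the open terminal carbon C7 and should be the shorter of the two forming bonds. It reasoned that N8-C9 would stay longer because internal C9 would be the weaker nucleophile toward N8. It pictured both forming distances above their final ring lengths, a triple bond only modestly bent and an azide still close to linear. The forecaster concluded that the transition state would be central, neither like the reactants nor like the product.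

The calculation now takes these questions one at a time. Here the level is ωB97M-V/def2-TZVP//B3LYP-D3(BJ)/def2-SVP in the gas phase, energies are told in electronic energy and a barrier is measured from the complex of the two partners, save where something else is named. Start with the frontier orbitals of the two partners. Partner A has the HOMO of partner A at -6.6 eV at B3LYP-D3(BJ)/def2-SVP and the LUMO of partner A at -1.1 eV at B3LYP-D3(BJ)/def2-SVP. Partner B has the HOMO of partner B at -7.1 eV at B3LYP-D3(BJ)/def2-SVP and the LUMO of partner B at 1.1 eV at B3LYP-D3(BJ)/def2-SVP. Across the two possible pairings, the gap from the HOMO of partner A to the LUMO of partner B at B3LYP-D3(BJ)/def2-SVP, 7.8 eV, is larger than the gap from the HOMO of partner B to the LUMO of partner A at B3LYP-D3(BJ)/def2-SVP, 6.0 eV.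

The climb to the saddle point has two parts: the reshaping of each partner and the interaction between the reshaped partners. The 18.9 kcal/mol of electronic energy to distort partner A, the 7.4 kcal/mol of electronic energy to distort partner B and the electronic interaction energy of -12.0 kcal/mol between them add up to the barrier of 14.3 kcal/mol in electronic energy above the separated molecules at B3LYP-D3(BJ)/def2-SVP in the gas phase. The barrier that the question asks for comes out as a 23.6 kcal/mol barrier in electronic energy above the complex of the two partners at ωB97M-V/def2-TZVP//B3LYP-D3(BJ)/def2-SVP in the gas phase. The blind forecast of 21.0 kcal/mol for the barrier in electronic energy above the complex of the two partners at ωB97M-V/def2-TZVP//B3LYP-D3(BJ)/def2-SVP in the gas phase proved 2.6 kcal/mol too low. Over the whole step, the calculation records a reaction energy of -70.3 kcal/mol in electronic energy between the minima at the two ends of the path at ωB97M-V/def2-TZVP//B3LYP-D3(BJ)/def2-SVP in the gas phase.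

Next come the geometry of the saddle point and the two new bonds. The optimised structure has N5-C7 measuring 2.21 Å at the transition state. The forecast of 2.18 Å for N5-C7 proved 0.03 Å too short, which counts as a hit. On the side of C9, the structure has N8-C9 measuring 2.16 Å. The forecast of 2.30 Å for N8-C9 proved 0.14 Å too long, which counts as a hit. Side by side, N8-C9 at the transition state, 2.16 Å, is shorter than N5-C7, 2.21 Å. In the ring of the product, the two bonds appear as N5-C7 measuring 1.37 Å at the product end of the path and N8-C9 measuring 1.37 Å.

Where on the path does the saddle point stand? By bond order is meant the Wiberg bond order in the IAO basis, by charge the IAO charge, at B3LYP-D3(BJ)/def2-SVP. The four reacting atoms can be read one by one. N5 starts with a charge of -0.25 e on N5 at the reactant end of the path and then carries a charge of -0.17 e on N5 at the transition state. N8 starts with a charge of -0.17 e on N8 at the reactant end of the path and then carries a charge of -0.15 e on N8 at the transition state. C7 starts with a charge of -0.24 e on C7 at the reactant end of the path and then carries a charge of -0.19 e on C7 at the transition state. C9 starts with a charge of -0.02 e on C9 at the reactant end of the path and then carries a charge of -0.02 e on C9 at the transition state.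

The bonds tell the position directly. The two new contacts show an N5-C7 bond order of 0.27 and an N8-C9 bond order of 0.30. Inside the two partners, the bonds on the computed list stand at an N1-N8 bond order of 2.12 and a C7-C9 bond order of 2.53. N5-C7 has covered 22% of the way to its product bond order. In the same structure, N8-C9 has covered 23% of the way to its product bond order. On average the two forming bonds stand at 22% of their change in bond order. At the transition state, N8-C9 and N5-C7 are about equally far along. Along the path the bonds change in one stage. The blind forecast that the transition state would be central does not hold: the transition state is early.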